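The forecaster could see the drawn structures, the bonds that change, the level and the medium; it could see no number from the calculation. The step in question is `O=[C:2]1[CH2:7][CH:8]=[C:9](F)[C@@H:4](c2ccccc2)[O:5]1>>O=[C:2]=[O:5].F/[C:9]([CH:8]=[CH2:7])=[CH:4]/c1ccccc1`.

The step drawn here, read from left to right, is a retro-hetero-Diels-Alder loss of carbon dioxide from a 3,6-dihydro-2-pyranone to a diene.

The six-membered ring holds O5, C2, C7, C8, C9 and C4. C2 is the carbonyl carbon of the ring, and C7 is a methylene between C2 and C8. C8 and C9 share the ring double bond, with the fluorine on C9. C4 bears the phenyl group and closes the ring through O5. Two bonds break, C7-C2 and C4-O5, and C2 leaves with both its oxygens as carbon dioxide. O5-C2 rises to a double bond. C8-C9 drops to a single bond, while C7-C8 and C9-C4 each rise to a double bond. What remains is an open chain with a diene, still carrying the fluorine on C9 and the phenyl group on C4.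

The forecaster reasoned that the ring should open in a single concerted move. It expected the barrier to be that of a pericyclic ring opening and not that of a stepwise fragmentation. It thought the phenyl group on C4 would delocalize any character developing at that carbon. The forecaster concluded that the transition state would be asynchronous, with C7-C2 stretched somewhat further than C4-O5. It expected the position of the transition state to lie near the middle of the path, since the reaction energy should be only mildly uphill.

Now the calculation, beginning with the carbon-carbon bond that breaks. The optimised ring holds C7-C2 at 1.52 Å at the reactant end of the path, and the optimised saddle point has C7-C2 at 1.75 Å at the transition state. The forecast of 2.30 Å for C7-C2 came out 0.55 Å too long.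

The carbon-oxygen bond comes from C4-O5 at 1.43 Å at the reactant end of the path and stands at C4-O5 at 2.25 Å at the transition state. The forecast of 2.05 Å for C4-O5 came out 0.20 Å too short.

Distances alone leave open how much of each bond has gone. The charges are IAO charges and the bond orders are of Wiberg's kind, in the IAO basis, at B3LYP-D3(BJ)/def2-SVP. The saddle point carries a C7-C2 bond order of 0.63 at the transition state and a C4-O5 bond order of 0.24. Around the carbon chain it has a C7-C8 bond order of 1.26, a C9-C4 bond order of 1.33 and a C8-C9 bond order of 1.45. The departing carbon dioxide unit shows an O5-C2 bond order of 1.50.

How far has each breaking bond come? C7-C2 stands at 34% of its change in bond order, and C4-O5 stands at 74% of its change in bond order. Along the path C7-C2 lags behind C4-O5, and the step has a synchronicity of 0.63 at the transition state. On average the two breaking bonds stand at 54% of their change in bond order at the transition state. The blind forecast that the transition state would be central holds: this is a central transition state.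

That leaves the height of the climb. Energies are given in electronic energy at ωB97M-V/def2-TZVP//B3LYP-D3(BJ)/def2-SVP in the gas phase, unless something else is named, and a barrier is counted from the minimum at the reactant end of the path. Solvent models are a side question worth a look. With one model of a polar medium, going from the gas phase to a conductor-like polarizable continuum model of acetonitrile at B3LYP-D3(BJ)/def2-SVP, in electronic energy, lowers the barrier, counted from the reactant at its lowest located minimum, by 3.5 kcal/mol. With one model of toluene, going from the gas phase to a conductor-like polarizable continuum model of toluene at B3LYP-D3(BJ)/def2-SVP, in electronic energy, lowers the barrier, counted from the reactant at its lowest located minimum, by 1.8 kcal/mol.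

The main figure sits at the end of a run of methods. The barrier in electronic energy above the minimum at the reactant end of the path in the gas phase, always with the saddle point and the minima on both sides as optimised at B3LYP-D3(BJ)/def2-SVP, comes to 40.0 kcal/mol at B3LYP-D3(BJ)/def2-SVP, 36.0 kcal/mol at B3LYP-D3(BJ)/def2-TZVP, 44.0 kcal/mol at ωB97X-D/6-311+G(d,p), 45.4 kcal/mol at ωB97X-D/def2-TZVP and 47.8 kcal/mol at ωB97M-V/def2-TZVP. The blind forecast of 36.0 kcal/mol for the barrier in electronic energy above the minimum at the reactant end of the path at ωB97M-V/def2-TZVP//B3LYP-D3(BJ)/def2-SVP in the gas phase came out 11.8 kcal/mol too low.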